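Which groups sit at the reacting atoms of `CC(=O)[N-:3][N+:2](C)=[CH2:4].[CH2:1]=[CH2:5]>>CC(=O)[N:3]1[N:2](C)[CH2:4][CH2:1][CH2:5]1`? An acetyl group sits on N3 and a methyl group on N2, and C4 is a methylene end.

The step drawn here, read from left to right, is a 1,3-dipolar cycloaddition of an azomethine imine to an alkene.

What is each molecule? In `[CH2:4]=[N+:2](C)[N-:3]C(C)=O`, C4 is double-bonded to N2, which carries the formal positive charge, and N3, single-bonded to N2, carries the formal negative charge. The partner `[CH2:1]=[CH2:5]` is ethylene, with C1 and C5 as its two methylene ends, joined by a double bond.

Which bonds change? Two bonds form: C4-C1 and N3-C5. C4-N2 drops to a single bond, and C1-C5 drops to a single bond.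

What is new in `CC(=O)[N:3]1[CH2:5][CH2:1][CH2:4][N:2]1C`? A five-membered ring is new. In it N3 now bears the acetyl group and C5, N2 bears the methyl group and C4, and both nitrogens are neutral.

Both barriers count from the separated molecules, at B3LYP-D3(BJ)/def2-SVP, with geometries and harmonic frequencies of that level, as ideal gases at 298.15 K and 1 atm each; in this class two molecules meet at the saddle point. To the electronic barrier are added the changes in zero-point energy and thermal enthalpy and the entropy term, which is minus the temperature times the change in entropy. The electronic barrier of this step, 5.7 kcal/mol, becomes 18.8 kcal/mol in free energy: the correction amounts to +13.1 kcal/mol. By itself the entropy term is +12.2 kcal/mol: two molecules that moved freely are one unit at the saddle point, and that motion is now vibration. In the 101 steps counted for this class the median correction is +14.6 kcal/mol, four in five from +13.8 kcal/mol to +15.4 kcal/mol; this step's correction lies under that range. The rule to carry over: electronic barrier plus 14.6 kcal/mol gives the barrier in free energy, within 0.8 kcal/mol for at least four in five counted steps. Applied here the rule yields 20.3 kcal/mol, the calculation 18.8 kcal/mol; that leaves 1.5 kcal/mol, which is outside the margin.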